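On seeing the structures, the forecaster thought of a five-membered ring that should fall apart into two fragments. The ring is that of `CO[C@@:2]1(C)[O:6][O:8][O:4][CH2:3]1`, made of C2, O6, O8, O4 and C3. C2 bears a methoxy group and a methyl group, and C3 is a methylene carbon. On the product side stand `[O:4]=[CH2:3]` and `CO/[C:2](C)=[O+:6]/[O-:8]`. Two ring bonds have to go: C2-C3 breaks and O8-O4 breaks. C3 and O4 leave as one molecule, and C2, O6 and O8 stay with the two substituents in the other.

How high should the barrier be? The forecaster reasoned that the methoxy group on C2 would spread out the positive charge developing there as the carbon-carbon bond stretches. It reasoned that this help to the forming fragment should bring the barrier below that of a ring without substituents. The weak oxygen-oxygen bond was thought to keep the climb small as well.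

Where on the path should the saddle point lie? The forecaster expected an early transition state, since the same support from the methoxy group should let the top of the path arrive sooner.

How long should the two breaking bonds be there? The forecaster expected both partial bonds to be still largely intact at the saddle point. It guessed a stretched oxygen-oxygen distance and expected the carbon-carbon distance to be the longer of the two.

Now the calculation, beginning with the geometry. The ring starts out with C2-C3 measuring 1.55 Å at the reactant end of the path and O8-O4 measuring 1.43 Å.

What has become of the carbon-carbon bond at the saddle point? The optimised structure has C2-C3 measuring 1.86 Å at the transition state. The forecast of 2.15 Å for C2-C3 was 0.29 Å too long.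

And the peroxide bond? In the same structure one finds O8-O4 measuring 2.01 Å. On this second distance, the forecast of 1.95 Å for O8-O4 was 0.06 Å too short, which counts as a hit. The guess that the carbon-carbon distance would be the longer of the two does not hold: it is the shorter.

How high is the climb? A word on conventions comes before any energy: the level is M06-2X/def2-TZVP//B3LYP-D3(BJ)/def2-SVP in the gas phase and the energies are given in electronic energy, unless something else is named; a barrier is counted from the reactant at its lowest located minimum. The fragmentation of the ring has a 26.8 kcal/mol barrier in electronic energy above the reactant at its lowest located minimum at M06-2X/def2-TZVP//B3LYP-D3(BJ)/def2-SVP in the gas phase. As to the height, the blind forecast of 13.0 kcal/mol for the barrier in electronic energy above the reactant at its lowest located minimum at M06-2X/def2-TZVP//B3LYP-D3(BJ)/def2-SVP in the gas phase was 13.8 kcal/mol too low. For the step as a whole the calculation gives a reaction energy of -4.7 kcal/mol in electronic energy between the separate, relaxed molecules of the two sides at M06-2X/def2-TZVP//B3LYP-D3(BJ)/def2-SVP in the gas phase.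

How far have the bonds come at the top? Here bond orders are Wiberg bond orders in the IAO basis and charges are IAO charges, at B3LYP-D3(BJ)/def2-SVP. Within that scheme, C2-C3 stands at 43% of its change in bond order at the transition state, and O8-O4 stands at 65% of its change in bond order. On average the two breaking bonds stand at 54% of their change in bond order. That leaves the position of the saddle point on the path: the blind forecast that the transition state would be early does not hold: the transition state is central. M06-2X/def2-TZVP puts the barriers of this class too high, and here B3LYP-D3(BJ)/def2-SVP happens to be the better guide: in the gas phase it gives this step an electronic barrier of 14.9 kcal/mol above the reactant at its lowest located minimum.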